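`CC(C)[N:3]=[N+:1]=[N-:7].FC(F)(F)OC[C:5]#[CH:9]`

Let us begin with what has to be made: two new bonds, N3-C5 and N7-C9, in the reaction `CC(C)[N:3]=[N+:1]=[N-:7].FC(F)(F)OC[C:5]#[CH:9]>>CC(C)[n:3]1[n:1][n:7][cH:9][c:5]1COC(F)(F)F`. As drawn, neither partner has a bond that breaks outright. On the left of the board stands the azide `CC(C)[N:3]=[N+:1]=[N-:7]`. N3 carries the isopropyl group, N1 is the central nitrogen with the positive formal charge, and N7 is the terminal nitrogen with the negative one. Its partner is the alkyne `[CH:9]#[C:5]COC(F)(F)F`. C9 is the terminal carbon with its hydrogen, and C5 carries the methylene group that leads on to the trifluoromethoxy group. So N3 ends up joined to C5, and N7 ends up joined to C9. The product as drawn holds a five-membered ring. We also keep N1-N7 and C5-C9 on the board: N1-N7 is a bond of the azide, and C5-C9 is the triple bond of the alkyne. The isopropyl group and the trifluoromethoxy group stand outside the drawn changes.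

As drawn, from left to right, this step is a 1,3-dipolar cycloaddition of an azide to an alkyne.

What we want from the calculation is a position and a height, and we ask for each when we reach it. Before we walk the path, we fix our conventions: the level is B3LYP-D3(BJ)/def2-SVP in the gas phase, the energies are given in electronic energy and a barrier is counted from the complex of the two partners, unless something else is named. Likewise, charges are IAO charges and bond orders are Wiberg bond orders in the IAO basis. Along the path the bonds change in one stage.

Let us start from the reactant end and put our eyes on N3-C5 and N7-C9 at a point on the way up. The point at 26% of the stretch of the path in which the bonds change has an electronic energy at B3LYP-D3(BJ)/def2-SVP in the gas phase of 17.1 kcal/mol above the complex of the two partners, with 2.26 Å for N3-C5 (bond order 0.21), 2.20 Å for N7-C9 (0.25).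

Where does the transition state lie? 31% of the stretch of the path in which the bonds change lies before the transition state.

How high is it? In the calculation the saddle point carries a 17.5 kcal/mol barrier in electronic energy above the complex of the two partners at B3LYP-D3(BJ)/def2-SVP in the gas phase. Beside it stands a 22.0 kcal/mol barrier in electronic energy above the complex of the two partners at ωB97M-V/def2-TZVP//B3LYP-D3(BJ)/def2-SVP in the gas phase.

Is this transition state early or late? Early or late is judged here by the bond orders: on average the two forming bonds have come 22% of their way at the transition state (early under 40%, late over 60%), which makes it early; the place on the way, in per cent of the stretch, is a second measure.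

Now we go past the barrier and turn once more to N3-C5 and N7-C9, the two bonds of the new ring. The point at 97% of the stretch of the path in which the bonds change has an electronic energy at B3LYP-D3(BJ)/def2-SVP in the gas phase of 54.4 kcal/mol below the complex of the two partners, with 1.49 Å for N3-C5 (bond order 1.15), 1.39 Å for N7-C9 (1.29). From the point at 97% of that stretch the energy has 16.0 kcal/mol yet to fall to the minimum at the product end of the path. The calculation gives a reaction energy of -70.4 kcal/mol in electronic energy between the minima at the two ends of the path at B3LYP-D3(BJ)/def2-SVP in the gas phase.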